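`FC(F)(F)[C:2]([CH:3]=[CH2:7])=[O:5].C/[CH:6]=[CH:9]\c1ccco1`

Six reacting atoms make up the ring in which the bonds change at the saddle point, O5, C2, C3, C7, C9 and C6, and the labelled reaction places them: `FC(F)(F)[C:2]([CH:3]=[CH2:7])=[O:5].C/[CH:6]=[CH:9]\c1ccco1>>C[C@@H:6]1[O:5][C:2](C(F)(F)F)=[CH:3][CH2:7][C@@H:9]1c1ccco1`. As drawn, from left to right, this step is a hetero-Diels-Alder reaction of a heterodiene with an alkene. The heterodiene `[CH2:7]=[CH:3][C:2](=[O:5])C(F)(F)F` supplies the chain O5, C2, C3, C7 and carries the trifluoromethyl group on C2. The alkene `C/[CH:6]=[CH:9]\c1ccco1` supplies C9, which bears the furan ring, and C6, which bears the methyl group. Two bonds form, C7-C9 and O5-C6. C3-C2 rises to a double bond. C7-C3 drops to a single bond, C2-O5 drops to a single bond, and C9-C6 drops to a single bond. The transition state is exo.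

The saddle point and the minima on both sides were optimised at B3LYP-D3(BJ)/def2-SVP in the gas phase, and every other level named here is a single point on those structures. What barrier does each level assign to this one saddle point? What reaction energy does each level assign to the step? How far does each single point stand from the geometry's own level? Energies are given in electronic energy at B3LYP-D3(BJ)/def2-SVP in the gas phase and a barrier is counted from the separated molecules, unless something else is named. Keeping the structures of the saddle point and of the minima on both sides as B3LYP-D3(BJ)/def2-SVP gave them, the barrier in electronic energy above the separated molecules in the gas phase is 14.4 kcal/mol at B3LYP-D3(BJ)/def2-SVP, 22.6 kcal/mol at B3LYP/6-31G(d), 18.1 kcal/mol at B3LYP-D3(BJ)/def2-TZVP, 17.2 kcal/mol at M06-2X/6-31G(d), 20.1 kcal/mol at ωB97X-D/6-311+G(d,p) and 18.5 kcal/mol at ωB97X-D/def2-SVP.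

Now the energy of the whole step, with the levels in the same order. The geometry's own level assigns it a reaction energy that comes to -33.2 kcal/mol in electronic energy between the separate, relaxed molecules of the two sides at B3LYP-D3(BJ)/def2-SVP in the gas phase. The next two single points give a reaction energy that comes to -24.0 kcal/mol in electronic energy between the separate, relaxed molecules of the two sides at B3LYP/6-31G(d)//B3LYP-D3(BJ)/def2-SVP in the gas phase and a reaction energy that comes to -25.8 kcal/mol in electronic energy between the separate, relaxed molecules of the two sides at B3LYP-D3(BJ)/def2-TZVP//B3LYP-D3(BJ)/def2-SVP in the gas phase. The third gives a reaction energy that comes to -40.4 kcal/mol in electronic energy between the separate, relaxed molecules of the two sides at M06-2X/6-31G(d)//B3LYP-D3(BJ)/def2-SVP in the gas phase. The series closes with a reaction energy that comes to -34.3 kcal/mol in electronic energy between the separate, relaxed molecules of the two sides at ωB97X-D/6-311+G(d,p)//B3LYP-D3(BJ)/def2-SVP in the gas phase and a reaction energy that comes to -39.9 kcal/mol in electronic energy between the separate, relaxed molecules of the two sides at ωB97X-D/def2-SVP//B3LYP-D3(BJ)/def2-SVP in the gas phase.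

The barriers can then be set against the geometry's own level, one single point at a time. For the first of them, in electronic energy in the gas phase, the change from B3LYP-D3(BJ)/def2-SVP to B3LYP/6-31G(d)//B3LYP-D3(BJ)/def2-SVP raises the barrier, counted from the separated molecules, by 8.2 kcal/mol. For the second, in electronic energy in the gas phase, the change from B3LYP-D3(BJ)/def2-SVP to B3LYP-D3(BJ)/def2-TZVP//B3LYP-D3(BJ)/def2-SVP raises the barrier, counted from the separated molecules, by 3.7 kcal/mol. The third single point brings a new name of method: in electronic energy in the gas phase, the change from B3LYP-D3(BJ)/def2-SVP to M06-2X/6-31G(d)//B3LYP-D3(BJ)/def2-SVP raises the barrier, counted from the separated molecules, by 2.8 kcal/mol. Of the closing pair, the entry with the triple-split basis comes next: in electronic energy in the gas phase, the change from B3LYP-D3(BJ)/def2-SVP to ωB97X-D/6-311+G(d,p)//B3LYP-D3(BJ)/def2-SVP raises the barrier, counted from the separated molecules, by 5.7 kcal/mol. For the final single point of the series, in electronic energy in the gas phase, the change from B3LYP-D3(BJ)/def2-SVP to ωB97X-D/def2-SVP//B3LYP-D3(BJ)/def2-SVP raises the barrier, counted from the separated molecules, by 4.1 kcal/mol.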